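`CC[C:7]1=[CH:9][C@H:4]([B:2](OC)OC)[CH:6]=[CH:1]1`

B2-C4 has to break and B2-C6 has to form in `CC[C:7]1=[CH:9][C@H:4]([B:2](OC)OC)[CH:6]=[CH:1]1>>CC[C:7]1=[CH:1][C@@H:6]([B:2](OC)OC)[CH:4]=[CH:9]1`. The step drawn here, read from left to right, is a [1,5]-sigmatropic shift of a boryl group around a cyclopentadiene ring. The two sides of this step are mirror images of one molecule, which a drawing without stereo marks does not show: the step is degenerate. The reactant is a five-membered carbon ring, with C7, C9, C4, C6 and C1 in that order round the ring. It holds two double bonds, C7-C9 and C6-C1, and the single bond C1-C7 joins them. C4 is the one ring carbon outside those double bonds: it bears one hydrogen and the boron atom B2, and B2 carries two methoxy groups. C7 bears an ethyl group, while C9, C6 and C1 bear one hydrogen each. C4 and C6 are direct neighbours in the ring, joined by a single bond. In the product, C6 bears one hydrogen and B2 and has no ring double bond, and C4 now bears just one hydrogen. C4-C9 rises to a double bond and C1-C7 rises to a double bond, while C6-C1 drops to a single bond and C7-C9 drops to a single bond. Geometries from B3LYP-D3(BJ)/def2-SVP; on them electronic energies in the gas phase, barriers from the reactant at its lowest located minimum. This step's barrier reads 14.7 kcal/mol at M06-2X/def2-TZVP and 15.9 kcal/mol at ωB97M-V/def2-TZVP, a move by +1.2 kcal/mol. In its class 92 steps are computed alike, median move +0.9 kcal/mol; between +0.1 kcal/mol and +1.4 kcal/mol fall eight of ten moves: this step lies inside that span. For a next step of this class computed alike, add the class's median to its barrier at M06-2X/def2-TZVP and allow 0.8 kcal/mol either way for the barrier at ωB97M-V/def2-TZVP: eight of ten or more of the steps counted came within the allowance. This step's own barriers, 14.7 kcal/mol at M06-2X/def2-TZVP and 15.9 kcal/mol at ωB97M-V/def2-TZVP, differ by 1.2 kcal/mol; with the median added the sum reads 15.6 kcal/mol and misses by 0.3 kcal/mol: within the allowance. This step belongs to the 92 steps counted.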